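The question is this: for the step `c1ccc([C:9]([CH:7]=[C:6]=[O:10])=[O:8])cc1.CO[C:1]#[CH:4]>>CO[c:1]1[o:8][c:9](-c2ccccc2)[cH:7][c:6](=[O:10])[cH:4]1`, which bonds form, how far have they come at the transition state, how high is the barrier, and how close does a forecast from the structures alone come to the calculated values?

The forecaster pictured a four-atom unit running from O8 through C9 and C7 to C6, with C1 and C4 supplying the other two atoms. The step drawn here, read from left to right, is a [4+2] cycloaddition of an alpha-oxoketene with an alkyne to a 4H-pyran-4-one. Partner A is `[O:10]=[C:6]=[CH:7][C:9](=[O:8])c1ccccc1`, which bears C6, C7, O8, C9 and O10, and partner B is `[CH:4]#[C:1]OC`, which bears C1 and C4.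

The drawn structures can be read directly. In partner A, C9 carries the phenyl ring and is double-bonded to O8, C7 bears a hydrogen and links C9 to C6, and C6 is double-bonded to both C7 and O10. In partner B, C1 carries the methoxy group and is triple-bonded to C4, which bears a hydrogen. Two bonds form, O8-C1 and C6-C4, and none is drawn as broken. The product holds a six-membered ring. On that ring C9 keeps the phenyl group, C1 keeps the methoxy group, C6 keeps O10 as a carbonyl oxygen, and C7 and C4 each keep a hydrogen.

The forecaster judged C6 to be very electrophilic because it carried the cumulated carbonyl and stood at the end of a chain conjugated to a second carbonyl. It reasoned that the methoxy group would donate into the triple bond, which would make C4 the nucleophilic end and leave C1 the electron-poor end. The forecaster concluded that C4 should attack C6 first and that C1 should then close onto O8. The forecaster expected the C6-C4 bond to be well advanced at the transition state, while O8-C1 would still be a long contact. It thought of O8-C1 at that point as a developing zwitterionic contact. The forecaster reasoned that a strongly electrophilic carbon meeting a strongly nucleophilic one should keep the barrier low. It argued that a product much more stable than the reactants would also bring the transition state early along the path.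

The calculation can now answer these points one at a time, beginning with the geometry. For the carbon-carbon bond, the calculation has C6-C4 measuring 1.46 Å at the product end of the path and C6-C4 measuring 2.10 Å at the transition state. The forecast of 2.05 Å for C6-C4 is 0.05 Å shorter than the calculated value and counts as a hit. On the oxygen side, the same two points of the path give O8-C1 measuring 1.35 Å at the product end of the path and O8-C1 measuring 2.65 Å at the transition state. The forecast of 2.75 Å for O8-C1 is 0.10 Å longer than the calculated value and counts as a hit.

Distances alone leave the bonding open, so the electrons come next. For the bonding, by bond order is meant the Wiberg bond order in the IAO basis, by charge the IAO charge, at B3LYP-D3(BJ)/def2-SVP. The bond order of C6-C4 at the transition state, 0.31, is larger than that of O8-C1, 0.03. Along the chain of partner A, the transition state shows a bond order of 1.64 for O8-C9 at the transition state, a bond order of 1.17 for C9-C7 and a bond order of 1.47 for C7-C6. Beyond C6, partner A has a bond order of 1.94 for O10-C6. Partner B has a bond order of 2.40 for C1-C4. As for progress, C6-C4 has made 28% of its change in bond order, and O8-C1 has made 2% of its change in bond order. Over both new bonds, the two forming bonds have made 15% of their change in bond order on average. The blind forecast that the transition state would be early holds: the transition state is early. The path has a single stage.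

Charge moves between the molecules on the way to that point. Partner A has taken up 0.23 e of charge at the transition state, and partner B has given up 0.23 e of charge at the transition state. Atom by atom, C6 carries 0.51 e on C6 at the reactant end of the path and 0.44 e on C6 at the transition state. The methoxy-bearing carbon C1 carries 0.16 e on C1 at the reactant end of the path and 0.28 e on C1 at the transition state.

Turning to energies, energies are given in electronic energy at ωB97M-V/def2-TZVP//B3LYP-D3(BJ)/def2-SVP in the gas phase, unless something else is named, and a barrier is counted from the complex of the two partners. The price of reaching the transition-state shapes is the first energy question. The electronic distortion energy of partner A at B3LYP-D3(BJ)/def2-SVP in the gas phase, 16.1 kcal/mol, is larger than that of partner B, 5.4 kcal/mol. Against these two costs stands an electronic interaction energy of -18.5 kcal/mol between the two distorted partners at the transition state at B3LYP-D3(BJ)/def2-SVP in the gas phase.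

The surrounding medium is a further question. Going from the gas phase to the SMD (solvation model based on density) continuum model of toluene at B3LYP-D3(BJ)/def2-SVP, in electronic energy, raises the barrier, counted from the separated molecules, by 1.3 kcal/mol. Going from the gas phase to the SMD (solvation model based on density) continuum model of acetonitrile at B3LYP-D3(BJ)/def2-SVP, in electronic energy, raises the barrier, counted from the separated molecules, by 2.6 kcal/mol.

The step as a whole comes to a -64.3 kcal/mol reaction energy in electronic energy between the minima at the two ends of the path at ωB97M-V/def2-TZVP//B3LYP-D3(BJ)/def2-SVP in the gas phase.

The height of the barrier is the final question. Keeping the structures of the saddle point and of the minima on both sides as B3LYP-D3(BJ)/def2-SVP gave them, the barrier in electronic energy above the complex of the two partners in the gas phase is 9.5 kcal/mol at B3LYP-D3(BJ)/def2-SVP, 7.9 kcal/mol at B3LYP-D3(BJ)/6-31G(d), 9.7 kcal/mol at PBE0-D3(BJ)/def2-TZVP, 13.1 kcal/mol at ωB97X-D/def2-SVP and 14.4 kcal/mol at ωB97M-V/def2-TZVP. The blind forecast of 12.0 kcal/mol for the barrier in electronic energy above the complex of the two partners at ωB97M-V/def2-TZVP//B3LYP-D3(BJ)/def2-SVP in the gas phase lies 2.4 kcal/mol under the calculated value.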